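`O=[C:7]1[CH2:2][CH:1]=[CH:4][CH2:6][O:8]1`

Two ring bonds have to go in this step: C2-C7 breaks and C6-O8 breaks. The starting molecule is `O=[C:7]1[CH2:2][CH:1]=[CH:4][CH2:6][O:8]1`, a six-membered ring in which the ester carbon C7 is joined to the methylene C2 and the ring oxygen O8 to the methylene C6. Between the two methylene groups stands the C1-C4 double bond. Cutting both ring bonds sets free `O=[C:7]=[O:8]` and `[CH2:2]=[CH:1][CH:4]=[CH2:6]`. As drawn, C2-C1 rises to a double bond, C4-C6 rises to a double bond, O8-C7 rises to a double bond, and C1-C4 drops to a single bond. The whole change reads `O=[C:7]1[CH2:2][CH:1]=[CH:4][CH2:6][O:8]1>>O=[C:7]=[O:8].[CH2:2]=[CH:1][CH:4]=[CH2:6]`.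

How high is the saddle point of this fragmentation? And which number is meant when its barrier is quoted, given that several kinds of energy can be attached to the same stationary points? A convention is needed before any value is given: barriers are counted from the reactant at its lowest located minimum; unless something else is named they are given in electronic energy, in the gas phase, at ωB97M-V/def2-TZVP//B3LYP-D3(BJ)/def2-SVP. Under that convention the calculation finds a barrier of 45.4 kcal/mol in electronic energy above the reactant at its lowest located minimum at ωB97M-V/def2-TZVP//B3LYP-D3(BJ)/def2-SVP in the gas phase.

The next kind of energy adds the vibrations. Zero-point energy is the vibrational energy that a molecule keeps even in its lowest quantum state, summed over all its normal modes. With this term included, going from electronic energy to electronic energy with zero-point energy at B3LYP-D3(BJ)/def2-SVP in the gas phase lowers the barrier, counted from the reactant at its lowest located minimum, by 2.4 kcal/mol. The resulting value is a barrier of 43.0 kcal/mol in electronic energy with zero-point energy above the reactant at its lowest located minimum at ωB97M-V/def2-TZVP//B3LYP-D3(BJ)/def2-SVP in the gas phase.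

What do the thermal terms do beyond that? For the enthalpy, going from electronic energy to enthalpy at B3LYP-D3(BJ)/def2-SVP in the gas phase lowers the barrier, counted from the reactant at its lowest located minimum, by 2.3 kcal/mol. The computed climb is then a barrier of 43.0 kcal/mol in enthalpy above the reactant at its lowest located minimum at ωB97M-V/def2-TZVP//B3LYP-D3(BJ)/def2-SVP in the gas phase.

What does the next step along the series bring, and how are the vibrations treated in it? In the plain harmonic treatment, going from electronic energy to free energy (harmonic, 1 atm) at B3LYP-D3(BJ)/def2-SVP in the gas phase lowers the barrier, counted from the reactant at its lowest located minimum, by 1.8 kcal/mol. This leaves a barrier of 43.6 kcal/mol in free energy (harmonic, 1 atm) above the reactant at its lowest located minimum at ωB97M-V/def2-TZVP//B3LYP-D3(BJ)/def2-SVP in the gas phase.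

How are the low modes handled, and what does that choice do to the value? With the alternative treatment, going from electronic energy to free energy (low modes after Grimme, 1 atm) at B3LYP-D3(BJ)/def2-SVP in the gas phase lowers the barrier, counted from the reactant at its lowest located minimum, by 2.2 kcal/mol. The saddle point then stands at a barrier of 43.2 kcal/mol in free energy (low modes after Grimme, 1 atm) above the reactant at its lowest located minimum at ωB97M-V/def2-TZVP//B3LYP-D3(BJ)/def2-SVP in the gas phase.

The remaining choice is the standard state. One molecule is the reactant of this step. For the harmonic treatment the other standard state yields a barrier of 43.6 kcal/mol in free energy (harmonic, 1 M) above the reactant at its lowest located minimum at ωB97M-V/def2-TZVP//B3LYP-D3(BJ)/def2-SVP in the gas phase. For the treatment of the low modes it yields a barrier of 43.2 kcal/mol in free energy (low modes after Grimme, 1 M) above the reactant at its lowest located minimum at ωB97M-V/def2-TZVP//B3LYP-D3(BJ)/def2-SVP in the gas phase.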